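`C/[N:9]=[N+:4](\C)[N-:7]c1ccc(F)cc1.Cl[C:1]#[CH:2]`

The question: what does exchanging the 4-fluorophenyl group on N7 for a pentafluorophenyl group do to the barrier and the transition state of this ring closure, `C/[N:9]=[N+:4](\C)[N-:7]c1ccc(F)cc1.Cl[C:1]#[CH:2]>>C[N:9]1[N:4](C)[N:7](c2ccc(F)cc2)[C:1](Cl)=[CH:2]1`?

The drawn chain holds three nitrogens. N9 carries a methyl group and a double bond to N4. N4 carries a methyl group and the formal positive charge. N7 carries the formal negative charge and the aryl ring. The partner `[CH:2]#[C:1]Cl` carries chlorine on C1 and hydrogen on C2. The two ends of the chain take up the two carbons: N9-C2 and N7-C1 form, and the product holds a five-membered ring of N9, N4, N7, C1 and C2. In that product N9-N4 has dropped to a single bond, and the drawn triple bond C2-C1 has become a double bond. The group that varies stands on N7, an atom that gains a bond. One member has a single fluorine on the ring carbon opposite the carbon bound to N7. The other has fluorine on all five remaining ring carbons.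

The forecaster reasoned that the barrier would depend mainly on how easily N7 could donate into the alkyne. It reasoned that one remote fluorine would leave the negative charge on N7 largely available. The forecaster thought that five fluorines would pull density out of N7 and make it a poorer nucleophile toward C1. It argued that the separated dipole would gain more stabilisation from them than the transition state would. The forecaster expected the pentafluorophenyl member to have the higher barrier. It judged that the electronic sensitivity would be moderate because the alkyne would be no strong acceptor.

Unless something else is named, an energy here is an electronic energy at ωB97M-V/def2-TZVP on geometries from B3LYP-D3(BJ)/def2-SVP in the gas phase, and a barrier is counted from the separated molecules. The blind forecast that the 4-fluorophenyl member would have the lower barrier holds: the barrier in electronic energy above the separated molecules at ωB97M-V/def2-TZVP//B3LYP-D3(BJ)/def2-SVP in the gas phase for the 4-fluorophenyl member, 15.9 kcal/mol, is lower than that for the pentafluorophenyl member, 19.3 kcal/mol. Regarding the size of the difference, the blind forecast of 2.5 kcal/mol for the gap by which the 4-fluorophenyl member would lie below the other, both barriers taken in electronic energy above the separated molecules at ωB97M-V/def2-TZVP//B3LYP-D3(BJ)/def2-SVP in the gas phase, came out 0.9 kcal/mol too small, which counts as a hit. Stated from one member to the other, the barrier in electronic energy above the separated molecules at ωB97M-V/def2-TZVP//B3LYP-D3(BJ)/def2-SVP in the gas phase of the 4-fluorophenyl member lies 3.4 kcal/mol below that of the pentafluorophenyl member. For comparison, the barrier in electronic energy above the separated molecules at B3LYP-D3(BJ)/def2-SVP in the gas phase for the pentafluorophenyl member, 12.5 kcal/mol, and that for the 4-fluorophenyl member, 11.9 kcal/mol, are about the same.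

Now the two transition states, one new bond at a time. The varied ring hangs on N7, and the bond to ask about is N7-C1. N7-C1 at the transition state of the 4-fluorophenyl member, 2.30 Å, is shorter than that bond at the transition state of the pentafluorophenyl member, 2.48 Å. The other new bond, N9-C2, closes at the opposite end of the nitrogen chain. N9-C2 at the transition state of the pentafluorophenyl member, 1.98 Å, is shorter than that bond at the transition state of the 4-fluorophenyl member, 2.05 Å. Read within each structure, N9-C2 at the transition state of the 4-fluorophenyl member, 2.05 Å, is shorter than N7-C1, 2.30 Å, and N9-C2 at the transition state of the pentafluorophenyl member, 1.98 Å, is shorter than N7-C1, 2.48 Å.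

For the next measure, the bond orders are of Wiberg's kind, in the IAO basis, at B3LYP-D3(BJ)/def2-SVP. The two members are about the same in the share of its change in bond order that N9-C2 has made and the share of its change in bond order that N7-C1 has made, all at the transition state. As for the position on the path, the transition state is early in both members.

The end of the step comes next, with the ring closed. The reaction energy in electronic energy between the separate, relaxed molecules of the two sides at ωB97M-V/def2-TZVP//B3LYP-D3(BJ)/def2-SVP in the gas phase for the pentafluorophenyl member, -58.0 kcal/mol, is higher than that for the 4-fluorophenyl member, -60.8 kcal/mol.

Does a distance at the transition state go along with the barrier in this pair?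

In this pair the lower barrier in electronic energy above the separated molecules at ωB97M-V/def2-TZVP//B3LYP-D3(BJ)/def2-SVP in the gas phase goes with the longer N9-C2 distance at the transition state.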